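`[c:4]1(cc(Cl)c[cH:6][c:7]1-[n:9]1[c:5](nn[c:10]1[CH2:1]CCO)[S:3]C(=O)N)[Cl:2]`

You are looking at a triazole ring and a benzene ring, and a single bond joins them, running from the ring nitrogen N9 to the ring carbon C7: `[c:4]1(cc(Cl)c[cH:6][c:7]1-[n:9]1[c:5](nn[c:10]1[CH2:1]CCO)[S:3]C(=O)N)[Cl:2]`. Coordinates and energies are those of OrbMol v2, a neural network potential. Nothing forms or breaks along this path, and the start and the end are drawn alike. Which motion are we following, then? The motion is a turn about the bond between two aromatic rings, by way of the flat form.

Now take your pencil and read the drawing outward from N9-C7, ring by ring. The triazole holds N9 and a bonded pair of unlabelled nitrogens, which sit between C5 and C10. Of the four atoms beside the axis, C10 bears a methylene carbon, C5 bears a sulfur substituent, C6 bears a hydrogen and C4 bears a chlorine. Follow those groups outward. The sulfur S3 leads on to a carbonyl carbon that carries an amino group, and the methylene carbon starts a chain of methylene carbons ending in a hydroxy group. A second chlorine sits on the benzene ring, two carbons along from C4.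

Hold the triazole still in your mind and let the benzene ring swing about N9-C7. Which atoms meet on the way? Going through the plane brings C5 past C6 and C10 past C4.

The drawing leaves the rest open, and you can put it as a string of questions. How do the rings stand at each of the three points? In the first minimum the twist of one ring against the other is about 85°, at the transition state 3°, in the second minimum about 80°. How exactly do they line up at the top of the path? At the transition state the dihedral angle C5-N9-C7-C4 comes to -178°. What does the central bond do meanwhile? N9-C7 is 1.45 Å at the saddle point, against 1.42 Å in the first minimum and 1.42 Å in the second minimum. Does the angle at the nitrogen open along the way? The angle C10-N9-C7 moves from 128° through 133° in the transition structure to 128°. Which atoms meet on each edge as the rings pass? On the edge where C5 faces C6, the closest contact at the saddle point is S3···H6 at 2.12 Å. On the edge where C10 faces C4, the closest contact at the transition state is H1···Cl2 at 2.51 Å. The potential aims to copy ωB97M-V in def2-TZVPD.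

Now, what does the journey cost? The scale is gas-phase electronic energy, from the starting form. The path passes over a saddle point 32.0 kcal/mol above the start. The path was traced from one initial conformer. And how do the two minima compare? The end minus the start comes to 0.0 kcal/mol, and the two count as level. Only this passage was computed, not the one that brings C5 past C4.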